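`C1COC(/[CH:7]=[S+:3]/[O-:1])O1.FC(F)(F)[C:9]#[C:5]C(F)(F)F`

The ring of reacting atoms at the saddle point has five members, O1, S3, C7, C9 and C5, and the reaction that passes through it is `C1COC(/[CH:7]=[S+:3]/[O-:1])O1.FC(F)(F)[C:9]#[C:5]C(F)(F)F>>FC(F)(F)[C:9]1=[C:5](C(F)(F)F)[O:1][S:3][C@@H:7]1C1OCCO1`.

Two partners stand on the left. In the one, C7 carries a single hydrogen and a dioxolane ring, attached through the ring carbon that lies between the two ring oxygens. C7 is double-bonded to S3, which bears a formal positive charge, and S3 is bonded to O1, which bears a formal negative charge. The three atoms C7, S3 and O1 make up the sulfine unit, a chain with C7 and O1 as its two ends. In the other partner, C9 and C5 are joined by a triple bond, and each of these carbons carries a trifluoromethyl group. This alkyne is symmetric as drawn, so the labels C9 and C5 say which end meets which atom of the chain and nothing else.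

Reading across to the right, two bonds form: C7-C9 and O1-C5. C7-S3 drops to a single bond, and C9-C5 drops to a double bond. The product as drawn is a five-membered ring that runs O1, S3, C7, C9, C5, and the formal charges on S3 and O1 are gone from it. C7 is now a stereocentre bearing hydrogen, S3, C9 and the dioxolane ring. Each trifluoromethyl group stays on its carbon, and the dioxolane ring passes through the step with its own bonds untouched. The drawings fix the two ends of the step; the height of the pass between them is a question for the calculation.

No structure was relaxed in a solvent: each number there rests on single points at the gas-phase geometries and is set against the gas phase; energies are electronic, at B3LYP-D3(BJ)/def2-SVP, the barrier counted from the complex of the two partners; 0.5 kcal/mol or less counts as about the same. For this cycloaddition the calculation finds a barrier of 11.8 kcal/mol in the gas phase. In acetonitrile the conductor-like model raises the barrier by 0.4 kcal/mol and SMD raises it by 0.2 kcal/mol: both count as about the same as in the gas phase. In toluene the conductor-like model raises the barrier by 0.2 kcal/mol and SMD raises it by 0.2 kcal/mol: both count as about the same as in the gas phase. In the conductor-like model the barrier comes out about the same in acetonitrile and in toluene: 0.2 kcal/mol apart. The charges are IAO charges. The labelled atoms are O1, S3 and C7 of the sulfine unit and C9 and C5 of the alkyne; at them C7-C9 and O1-C5 form, C7-S3 drops to a single bond, C9-C5 drops to a double bond, and O1-S3 is drawn as a single bond on both sides. Signs aside, the labelled atoms bear 0.31 e less charge at the transition state than at the reactant end of the path. Take 100 steps computed alike whose labelled atoms bear over 0.10 e less charge, signs aside, at the transition state: acetonitrile in the conductor-like model lowers the barrier in 31 of them, leaves it about the same in 36 and raises it in 33; this step is among the 36 with about the same barrier; in SMD acetonitrile leaves this step's barrier about the same.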